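What barrier does this azide have to cross as it closes up, and what do I allow for on a next step like it?

Let us read the drawing, `Cc1cc([Si](C)(C)C)c[n:1][c:4]1[N:9]=[N+:8]=[N-:7]>>Cc1cc([Si](C)(C)C)c[n:1]2[c:4]1[n:9][n:8][n:7]2`, from the reacting atoms outward. An azide chain, N9 to N8 to N7, stands on C4 of a pyridine ring. C4 is bonded to the ring nitrogen N1 on one side and to a ring carbon with a methyl group on the other. A trimethylsilyl group stands on the ring carbon opposite C4, and the ring carbon on the far side of N1 bears a hydrogen. As drawn, from left to right, this step is an azide-tetrazole ring closure. The end nitrogen N7 of the azide carries the formal negative charge, and N8 carries the formal positive charge. The one new bond is N1-N7: it closes a five-membered ring of N1, N7, N8, N9 and C4, fused to the pyridine ring at N1 and C4. N1 now bears three ring bonds, to N7, to C4 and to its ring carbon. C4-N9 gains double-bond character, and the product carries no formal charges.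

Both barriers are electronic energies in the gas phase, counted from the reactant at its lowest located minimum, on geometries from B3LYP-D3(BJ)/def2-SVP. From M06-2X/def2-TZVP to ωB97M-V/def2-TZVP this step's barrier goes from 22.3 kcal/mol to 18.9 kcal/mol: by -3.4 kcal/mol. The median move among 430 steps of its class computed alike is -3.4 kcal/mol; the middle eight tenths reach from -3.6 kcal/mol to -2.9 kcal/mol: this step lies inside that span. For a next step computed alike, put the ωB97M-V/def2-TZVP barrier at the M06-2X/def2-TZVP barrier plus the class's median, allowance 0.5 kcal/mol: no fewer than eight of ten counted steps lay within the allowance. Before anything is added, this step's two barriers stand 3.4 kcal/mol apart; once the median is added the distance is 0.0 kcal/mol (the sum: 18.9 kcal/mol): within the allowance. The 430 steps counted do not include this step.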